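How high is the barrier of the step `FC(F)[CH2:8][OH:4].C/[N:1]=[CH:7]/c1cccc(C#N)c1>>FC(F)[CH:8]=[O:4].C[NH:1][CH2:7]c1cccc(C#N)c1`, and how does its number depend on the kind of energy, the level and the medium?

C8 bears H8 and O4, O4 bears H4, and the carbon next to C8 carries two fluorines. C7 is double-bonded to N1; N1 bears a methyl group, and C7 bears a benzene ring with a cyano group. As drawn, H8-C8 and O4-H4 break, and H8-C7 and H4-N1 form; C8-O4 rises to a double bond and C7-N1 drops to a single bond. As drawn, from left to right, this step is an uncatalysed transfer of two hydrogens from an alcohol to an imine.

The forecaster reasoned that one transition state would carry the whole burden. The forecaster thought that the moving hydrogens would have no metal and no charge to ease them. The fluorines should make H8 a poorer hydride donor and H4 more acidic, so the forecaster expected these effects to pull in opposite directions. The cyano-bearing ring should make C7 a better hydride acceptor and N1 a slightly poorer proton acceptor. The forecaster reasoned that reducing the imine would release about what oxidising the alcohol would cost. It expected the difluoromethyl group beside the new carbonyl and the lost conjugation with the ring to leave the step slightly uphill.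

Turning to energies, unless something else is named, barriers are counted from the separated molecules and given in electronic energy, in the gas phase, at ωB97M-V/def2-TZVP//B3LYP-D3(BJ)/def2-SVP. The calculation finds a 30.4 kcal/mol barrier in electronic energy above the separated molecules at ωB97M-V/def2-TZVP//B3LYP-D3(BJ)/def2-SVP in the gas phase. The blind forecast of 38.0 kcal/mol for the barrier in electronic energy above the separated molecules at ωB97M-V/def2-TZVP//B3LYP-D3(BJ)/def2-SVP in the gas phase lies 7.6 kcal/mol over the calculated value.

Zero-point energy is the vibrational energy that a molecule keeps even in its lowest state. Its inclusion gives a 28.8 kcal/mol barrier in electronic energy with zero-point energy above the separated molecules at ωB97M-V/def2-TZVP//B3LYP-D3(BJ)/def2-SVP in the gas phase. Next stands a 28.4 kcal/mol barrier in enthalpy above the separated molecules at ωB97M-V/def2-TZVP//B3LYP-D3(BJ)/def2-SVP in the gas phase. Free energy enters with a 40.7 kcal/mol barrier in free energy (harmonic, 1 atm) above the separated molecules at ωB97M-V/def2-TZVP//B3LYP-D3(BJ)/def2-SVP in the gas phase. The other standard state brings a 38.8 kcal/mol barrier in free energy (harmonic, 1 M) above the separated molecules at ωB97M-V/def2-TZVP//B3LYP-D3(BJ)/def2-SVP in the gas phase. The treatment of low modes brings a 42.2 kcal/mol barrier in free energy (low modes after Grimme, 1 atm) above the separated molecules at ωB97M-V/def2-TZVP//B3LYP-D3(BJ)/def2-SVP in the gas phase, and its partner is a 40.3 kcal/mol barrier in free energy (low modes after Grimme, 1 M) above the separated molecules at ωB97M-V/def2-TZVP//B3LYP-D3(BJ)/def2-SVP in the gas phase. At B3LYP-D3(BJ)/def2-SVP in the gas phase, free energy (harmonic, 1 atm) in place of electronic energy raises the barrier, counted from the separated molecules, by 10.3 kcal/mol.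

The method comes next. On the geometries optimised at B3LYP-D3(BJ)/def2-SVP, the saddle point's and those of the minima on both sides, the barrier in electronic energy above the separated molecules in the gas phase comes to 19.2 kcal/mol at B3LYP-D3(BJ)/def2-SVP, 20.9 kcal/mol at B3LYP-D3(BJ)/6-31G(d), 28.0 kcal/mol at M06-2X/6-31G(d), 18.6 kcal/mol at PBE0-D3(BJ)/def2-SVP and 30.4 kcal/mol at ωB97M-V/def2-TZVP. First, going from B3LYP-D3(BJ)/def2-SVP to B3LYP-D3(BJ)/6-31G(d)//B3LYP-D3(BJ)/def2-SVP, in electronic energy in the gas phase, raises the barrier, counted from the separated molecules, by 1.7 kcal/mol. Next, going from B3LYP-D3(BJ)/def2-SVP to M06-2X/6-31G(d)//B3LYP-D3(BJ)/def2-SVP, in electronic energy in the gas phase, raises the barrier, counted from the separated molecules, by 8.8 kcal/mol. Finally, going from B3LYP-D3(BJ)/def2-SVP to PBE0-D3(BJ)/def2-SVP//B3LYP-D3(BJ)/def2-SVP, in electronic energy in the gas phase, moves the barrier, counted from the separated molecules, by 0.6 kcal/mol: the two values count as about the same.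

The solvents come last. For acetonitrile, the barrier, counted from the separated molecules, moves by 0.6 kcal/mol on the way from the gas phase into a conductor-like polarizable continuum model of acetonitrile, at B3LYP-D3(BJ)/def2-SVP, in electronic energy: the two values count as about the same. With the second model of that solvent, the barrier, counted from the separated molecules, moves by 0.4 kcal/mol on the way from the gas phase into the SMD (solvation model based on density) continuum model of acetonitrile, at B3LYP-D3(BJ)/def2-SVP, in electronic energy: the two values count as about the same. For toluene, the barrier, counted from the separated molecules, moves by 0.4 kcal/mol on the way from the gas phase into a conductor-like polarizable continuum model of toluene, at B3LYP-D3(BJ)/def2-SVP, in electronic energy: the two values count as about the same. With its second model, the barrier, counted from the separated molecules, moves by 0.5 kcal/mol on the way from the gas phase into the SMD (solvation model based on density) continuum model of toluene, at B3LYP-D3(BJ)/def2-SVP, in electronic energy: the two values count as about the same.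

The path closes with a 9.7 kcal/mol reaction energy in electronic energy between the minima at the two ends of the path at ωB97M-V/def2-TZVP//B3LYP-D3(BJ)/def2-SVP in the gas phase. The path also shows a 12.2 kcal/mol reaction energy in electronic energy between the minima at the two ends of the path at B3LYP-D3(BJ)/def2-SVP in the gas phase. The step has a 5.8 kcal/mol reaction energy in electronic energy between the separate, relaxed molecules of the two sides at ωB97M-V/def2-TZVP//B3LYP-D3(BJ)/def2-SVP in the gas phase. The blind forecast of 3.0 kcal/mol for the reaction energy in electronic energy between the separate, relaxed molecules of the two sides at ωB97M-V/def2-TZVP//B3LYP-D3(BJ)/def2-SVP in the gas phase lies 2.8 kcal/mol under the calculated value.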